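The bonds to be made and broken are read from the labelled reaction `Fc1ccccc1[C@@H:6]([C:9]#[CH:3])[O:2][CH:4]=[CH2:8]>>Fc1ccccc1[CH:6]=[C:9]=[CH:3][CH2:8][CH:4]=[O:2]`: C8-C3 forms and O2-C6 breaks. As drawn, from left to right, this step is a propargyl Claisen-type [3,3]-sigmatropic rearrangement to an allene.

The reactant `[CH:3]#[C:9][C@@H:6]([O:2][CH:4]=[CH2:8])c1ccccc1F` is an ether in which O2 links two carbon fragments. On one side stands the vinyl group, made up of C4, attached to O2, and its methylene end C8. On the other side stands C6, which bears one hydrogen, an aryl ring and an ethynyl group. That ethynyl group is made up of C9, attached to C6, and the terminal carbon C3, which bears one hydrogen. The aryl ring carries fluorine on the ring carbon next to the one attached to C6, so the fluorine sits on none of the reacting atoms. The reactant is drawn with a defined configuration at C6.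

Along the chain, the atoms run in the order C8, C4, O2, C6, C9, C3, and the new bond C8-C3 joins the two ends of this row. At the saddle point these six reacting atoms form a ring. The remaining changes can be read from the drawn structures. As O2-C6 breaks, C4-O2 rises to a double bond and C8-C4 drops to a single bond, which turns the vinyl fragment into an aldehyde group. At the other end of the row, C6-C9 rises to a double bond and C9-C3 drops from a triple to a double bond.

The product `[O:2]=[CH:4][CH2:8][CH:3]=[C:9]=[CH:6]c1ccccc1F` is an open chain. Its aldehyde carbon C4 bears one hydrogen and is joined to C8, now a methylene group between C4 and C3. The allene unit runs from C3 through C9 to C6. C3 and C6 each keep their hydrogen, C6 keeps the aryl ring, and C9 bears no substituent in either structure. The oxygen O2 ends up as the aldehyde oxygen, bonded to C4 alone.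

Counted from the minimum at the reactant end of the path, the energies are electronic, at B3LYP-D3(BJ)/def2-SVP in the gas phase; how far a bond has come is measured by the share made of its change in Wiberg bond order from end to end of the path. 22.3 kcal/mol up to the saddle point, -29.7 kcal/mol from end to end of the path. The saddle point has C8-C3 at 2.43 Å (bond order 0.23) and O2-C6 at 1.89 Å (bond order 0.44). The 120 steps of its class, computed alike, have a median of 38% for how far the two forming and breaking bonds have come at the saddle point, and eight of ten lie between 32% and 41%; here it is 37% on the mean: this step lies inside that span. These steps split at their median reaction energy, -24.9 kcal/mol: the more downhill half has its saddle points at a median of 37%, the other half at 40%: in this class the bonds have come less far at the saddle points of the more downhill steps; this step is of the more downhill half. Three classes computed alike, in the order of their median reaction energies, each with that median and with the median of how far the bonds have come at its saddle points: 118 steps of the kind a 1,3-dipolar cycloaddition of a nitrile oxide to an alkyne: -76.2 kcal/mol, 18%; this step's own class, 120 steps: -24.9 kcal/mol, 38%; 408 steps of the kind a cheletropic loss of sulfur dioxide from a 3-sulfolene to a diene: +1.1 kcal/mol, 54%. In this step's class the bonds have come within 6 points of the class's median in eight of ten or more of the steps: so much to allow for on a next step of the class; less far the more downhill that next step is. At the more reliable ωB97M-V/def2-TZVP the median reaction energy for the cheletropic loss of sulfur dioxide from a 3-sulfolene to a diene would be about +14 kcal/mol in place of +1.1 kcal/mol.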